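`C[O:5][C:4]Cl.C[SiH:6](C)c1ccc([N+](=O)[O-])cc1`

The question is which bonds are made and which are lost when the two molecules of this step combine, and between which named atoms.

On the left, C4 of `C[O:5][C:4]Cl` bears a chlorine atom and the methoxy oxygen O5; it has two neighbours and carries no hydrogen. Beside it stands `C[SiH:6](C)c1ccc([N+](=O)[O-])cc1`, whose silicon atom Si6 bears H6, two methyl groups and a benzene ring with a nitro group para to silicon. On the right stands a single molecule, `C[O:5][C@@H:4](Cl)[Si:6](C)(C)c1ccc([N+](=O)[O-])cc1`.

The step drawn here, read from left to right, is an insertion of a singlet carbene into the Si-H bond of a hydrosilane.

C4 is the carbene carbon, and Si6-H6 is the bond that it enters. C4-Si6 forms, a new bond between the carbene carbon and silicon. C4-H6 forms as well. Si6-H6 breaks, and the product has no silicon-hydrogen bond. H6 is bonded to Si6 on the left and to C4 on the right. Every atom of the two molecules on the left is found in the product, and the drawing has no by-product.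

C4 has two neighbours on the left and four on the right. These four are H6, Si6, O5 and the chlorine atom, all different, so C4 is a stereocentre in the product, and the drawing gives it one configuration. At Si6, C4 stands on the right in the place that H6 has on the left, and the product is a silane with a chloromethoxymethyl group on silicon.

The class is one in which two molecules become one; a single level serves throughout, B3LYP-D3(BJ)/def2-SVP in the gas phase, for geometries and harmonic frequencies too; for both reaction energies the reactant side's energy is taken off the product side's: a difference between the separate, relaxed molecules of the two sides; for the free energies every species is an ideal gas at 1 atm and 298.15 K; the entropy term is minus the temperature times the change of entropy, product side less reactant side, a plus sign for entropy lost.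

For this step the calculation gives a reaction energy of -66.8 kcal/mol in electronic energy and of -50.2 kcal/mol in free energy: its correction is +16.6 kcal/mol.

One molecule is left where two moved and turned freely, their lost motion now vibration: the entropy term alone comes to +12.5 kcal/mol; zero-point energy and thermal enthalpy make up the other +4.1 kcal/mol of the correction.

Class aside, over 30,148 computed steps in which two molecules become one, none larger than 28 non-hydrogen atoms, the middle one of the corrections is +18.1 kcal/mol; four in five stay between +16.0 kcal/mol and +19.8 kcal/mol; for a similar step of a class not counted here the rule by the count of molecules says: add 18.1 kcal/mol to its electronic reaction energy; margin 2.1 kcal/mol. That count is mostly of cycloadditions, though, and a whole class of any kind can lie outside its margin, often at about 15 kcal/mol.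

Among 41 counted steps of this class the median correction is +16.6 kcal/mol; +15.4 kcal/mol to +18.3 kcal/mol holds four in five; the step told here stands inside that range.

The reaction energy in free energy of a further step of this class is estimated as its electronic reaction energy plus 16.6 kcal/mol, the margin being 1.7 kcal/mol (that range's widest reach from the median: at least four in five of the counted corrections are inside that margin); both margins are on the correction between the two kinds of energy, neither on the level's own error.

Here the rule by the count of molecules yields -48.7 kcal/mol and the calculation -50.2 kcal/mol: a gap of 1.5 kcal/mol, inside that rule's margin of 2.1 kcal/mol.

With the class's median, -66.8 kcal/mol plus 16.6 kcal/mol, the estimate for this step, -50.2 kcal/mol, meets the computed value to the tenth; the nearer estimate is the class's.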